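Question: in the step `FC(F)(F)c1ccc([C:7]([CH:6]=[C:3]=[O:1])=[O:8])cc1.C[C:4]#[CH:10]>>C[c:4]1[o:8][c:7](-c2ccc(C(F)(F)F)cc2)[cH:6][c:3](=[O:1])[cH:10]1`, which bonds change, what stands at the reacting atoms, and where does the step stand in its class?

Answer: two new bonds have to be made, O8-C4 and C3-C10, and no pair of bonded atoms is parted. As drawn, from left to right, this step is a [4+2] cycloaddition of an alpha-oxoketene with an alkyne to a 4H-pyran-4-one.

The ketene `[O:1]=[C:3]=[CH:6][C:7](=[O:8])c1ccc(C(F)(F)F)cc1` is an open chain. O1 is double-bonded to C3, and C3 is double-bonded to C6. C6 carries one hydrogen and is singly bonded to C7. C7 is a ketone carbon, double-bonded to O8 and bearing a phenyl ring with a trifluoromethyl group para to C7. The partner `[CH:10]#[C:4]C` is propyne, whose triple bond C4-C10 has a methyl group on C4 and one hydrogen on C10.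

The product `C[c:4]1[cH:10][c:3](=[O:1])[cH:6][c:7](-c2ccc(C(F)(F)F)cc2)[o:8]1` holds a six-membered ring with one oxygen atom in it. Its ring runs O8, C4, C10, C3, C6, C7 and back to O8. The methyl-bearing end of the alkyne, C4, is the one bonded to O8, and the hydrogen-bearing end, C10, is the one bonded to C3. O8, a carbonyl oxygen on the left side, is now the ring oxygen between C4 and C7, and O8-C7 drops to a single bond. C7-C6 rises to a double bond, and C6-C3 drops to a single bond. C4-C10 drops from a triple to a double bond. C3 is now a ring ketone carbon between C6 and C10.

Reaction energies are differences between the separate, relaxed molecules of the two sides; all energies are electronic energies in the gas phase; both levels are run on one set of geometries, from B3LYP-D3(BJ)/def2-SVP.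

At B3LYP-D3(BJ)/def2-SVP this step's reaction energy is -63.8 kcal/mol; at B3LYP-D3(BJ)/def2-TZVP it is -56.6 kcal/mol: a shift of +7.2 kcal/mol.

In this class, with 277 steps counted, the median shift is +7.7 kcal/mol, with eight of ten between +7.0 kcal/mol and +8.8 kcal/mol; among those counted, this step lies inside that span.

On a further step of the class, the estimate of the reaction energy at B3LYP-D3(BJ)/def2-TZVP is the value at B3LYP-D3(BJ)/def2-SVP plus 7.7 kcal/mol, usually to within 1.1 kcal/mol (how far the span above reaches from its median); such a margin covers the move from one level to the other and says nothing of the error left at the second.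

Worked on this step, -63.8 kcal/mol plus 7.7 kcal/mol makes -56.1 kcal/mol, against -56.6 kcal/mol at B3LYP-D3(BJ)/def2-TZVP; the difference, 0.5 kcal/mol, is inside the margin.

How often such an estimate holds was counted on some computed cases of the class; for further cases it may hold less often.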